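What sits at the reacting atoms as drawn? Read it off the reaction: `CC(C)O[C:4]1=[C:2](Cl)[C@H:6]2CC[C@@H:9]1[C:5]2=[O:7]>>CC(C)O[C:4]1=[CH:9]CC[CH:6]=[C:2]1Cl.[C-:5]#[O+:7]`. C4 carries an isopropoxy group through its oxygen, and C2 carries a chlorine atom; these two carbons share the one carbon-carbon double bond of the reactant. C6 stands next to C2 and C9 stands next to C4, and each of these two bears one hydrogen and one methylene group. C5 is the carbonyl carbon, double-bonded to O7 and bonded to both C6 and C9. The step drawn here, read from left to right, is a cheletropic loss of carbon monoxide from a cyclic ketone to a diene.

What does the reactant look like as a whole? You have a bicyclic ketone. C6 and C9 are its bridgeheads, and three bridges link them: C2 and C4 make one, the two methylene groups make another, and C5 alone makes the third. Count the ring of C2, C4, C9, C6 and the two methylene carbons, and you get six atoms.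

Which bonds change? Two bonds break, C6-C5 and C9-C5, and these are all that tie C5 to the ring. C6-C2 rises to a double bond. C4-C9 rises to a double bond as well. C2-C4 drops to a single bond. And C5-O7, a double bond in the ketone, is drawn as a triple bond in carbon monoxide, with a formal negative charge on C5 and a formal positive charge on O7.

What remains of the ring? The six-membered ring stands alone as the diene `CC(C)O[C:4]1=[CH:9]CC[CH:6]=[C:2]1Cl`, and C6 and C9 are now alkene carbons with one hydrogen each.

On geometries from B3LYP-D3(BJ)/def2-SVP throughout: electronic energies in the gas phase, with barriers from the reactant at its lowest located minimum. Between B3LYP-D3(BJ)/def2-SVP and ωB97M-V/def2-TZVP this step's barrier moves by +2.5 kcal/mol: from 36.0 kcal/mol to 38.5 kcal/mol. Among the 378 steps of its class computed alike the median move is +2.5 kcal/mol; between +1.2 kcal/mol and +3.4 kcal/mol lie eight of ten: this step lies inside that span. A next step of this class computed alike: its barrier at B3LYP-D3(BJ)/def2-SVP plus the class's median, give or take 1.3 kcal/mol, is what to expect at ωB97M-V/def2-TZVP: it held in eight of ten or more of these steps. Tried on this step: 38.5 kcal/mol expected, 38.5 kcal/mol found at ωB97M-V/def2-TZVP: off by 0.0 kcal/mol, inside the allowance.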